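`N#C[C@@H]1[CH2:9][C@@H:8]1[CH:4]=O`

C4-H9, C9-H9 and C4-C8 are the bonds to be made and broken in `N#C[C@@H]1[CH2:9][C@@H:8]1[CH:4]=O>>N#CC1[CH:9]=[CH:8]1.O=[CH2:4]`. A carbon-hydrogen bond forms, a carbon-carbon bond breaks, a carbon-hydrogen bond breaks and a carbon-carbon single bond becomes a double bond: this pattern the step shares with the other members of its class, steps that start from one molecule, all from two public data sets, all recomputed alike. In the steps of one class the same bonds change and the same ones share an atom; the members have at most 10 non-hydrogen atoms. The reactant is a cyclopropane, a three-membered carbon ring, and each of its ring carbons bears a different set of atoms. One carries the cyano group and one hydrogen. C8 carries the formyl group and one hydrogen, and the carbon of that formyl group is C4, double-bonded to oxygen and bearing a hydrogen of its own. C9 is the methylene carbon of the ring, with H9 as one of its two hydrogens, and it is joined directly to C8. The two ring carbons with substituents are both drawn as defined stereocentres. H9 is transferred from C9 to C4: C9-H9 breaks and C4-H9 forms. C4-C8, the bond that holds the formyl carbon on the ring, breaks in the same step. At the saddle point C4, H9, C9 and C8 form a ring of four atoms. One product is a cyclopropene, in which C8-C9 rises to a double bond and C8 and C9 each bear one hydrogen. The other is formaldehyde, whose C4 now bears the former H9 as its second hydrogen. On geometries from B3LYP-D3(BJ)/def2-SVP throughout: electronic energies in the gas phase, with barriers from the minimum at the reactant end of the path. From B3LYP-D3(BJ)/def2-SVP to ωB97M-V/def2-TZVP this step's barrier goes from 96.8 kcal/mol to 99.7 kcal/mol: by +2.9 kcal/mol. The 309 steps of its class computed alike show +2.7 kcal/mol in the median for that change, eight of ten between +0.1 kcal/mol and +5.4 kcal/mol: this step lies inside that span. What carries over to a next step computed alike is the barrier at B3LYP-D3(BJ)/def2-SVP plus the class's median, with an allowance of 2.7 kcal/mol, as an estimate of the barrier at ωB97M-V/def2-TZVP: of the steps counted, eight of ten or more bear that out. This step's own barriers, 96.8 kcal/mol at B3LYP-D3(BJ)/def2-SVP and 99.7 kcal/mol at ωB97M-V/def2-TZVP, differ by 2.9 kcal/mol; the class's median added gives a sum of 99.5 kcal/mol, 0.2 kcal/mol away: within the allowance. This step belongs to the 309 steps counted.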